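The question: for the step `[CH:3]#[N+:1][CH2-:5].C[Si](C)(C)CC[C:9]#[CH:6]>>C[Si](C)(C)CC[C:9]1=[CH:6][CH:3]=[N:1][CH2:5]1`, how high is the barrier, how long are the two forming bonds at the transition state, and where on the path does that state lie?

The forecaster could see the structures, the bonds that change and what was asked, and it could see no number of the calculation. Partner A is `[CH:3]#[N+:1][CH2-:5]`, which bears N1, C3 and C5, and partner B is `[CH:6]#[C:9]CC[Si](C)(C)C`, which bears C6 and C9. The step drawn here, read from left to right, is a 1,3-dipolar cycloaddition of a nitrile ylide to an alkyne.

In partner A, N1 stands between C3 and C5, with a triple bond to C3. C5 is a methylene end with the formal negative charge, and N1 bears the formal positive charge. In partner B, a triple bond joins C6 to C9. C6 bears one hydrogen, and C9 bears the two-carbon chain that ends in the trimethylsilyl group. Two new bonds form, C3-C6 and C5-C9. The product holds a five-membered ring of four carbons and one nitrogen, with two double bonds in the ring. C6-C9 and N1-C3 are drawn as double bonds there, and the chain stays on C9.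

From these structures the forecaster reasoned that partner A belongs among the most reactive dipoles. It reasoned that the frontier orbitals of the two partners should lie close, and that the barrier should be low. The forecaster judged the chain on C9 almost neutral in electronic terms, and it judged the silicon group too remote to take part. The forecaster reasoned that the terminal carbon C6 would be the more open end, so that C3-C6 would be the shorter and more developed bond. It expected C5-C9 to be the longer and weaker bond. The forecaster reasoned that a strongly exothermic ring closure and a low barrier should place the transition state early. It pictured both forming bonds as still long there.

Now the calculation. The level is ωB97M-V/def2-TZVP//B3LYP-D3(BJ)/def2-SVP in the gas phase and the energies are given in electronic energy, unless something else is named; a barrier is counted from the separated molecules. For the climb, the calculation gives a barrier of 10.3 kcal/mol in electronic energy above the separated molecules at ωB97M-V/def2-TZVP//B3LYP-D3(BJ)/def2-SVP in the gas phase. The blind forecast of 8.0 kcal/mol for the barrier in electronic energy above the separated molecules at ωB97M-V/def2-TZVP//B3LYP-D3(BJ)/def2-SVP in the gas phase was 2.3 kcal/mol too low. The step as a whole comes with a -95.9 kcal/mol reaction energy in electronic energy between the separate, relaxed molecules of the two sides at ωB97M-V/def2-TZVP//B3LYP-D3(BJ)/def2-SVP in the gas phase.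

Turning to the geometry, the optimised structure has C3-C6 measuring 2.44 Å at the transition state. The forecast of 2.25 Å for C3-C6 was 0.19 Å too short. The other forming bond shows C5-C9 measuring 2.45 Å. The forecast of 2.45 Å for C5-C9 was exactly right, which counts as a hit. At the end of the path, the same two bonds show C3-C6 measuring 1.47 Å at the product end of the path and C5-C9 measuring 1.51 Å.

Next comes the saddle point in bond orders and charges, and the charges are IAO charges and the bond orders are of Wiberg's kind, in the IAO basis, at B3LYP-D3(BJ)/def2-SVP. The forming bonds stand at a C3-C6 bond order of 0.23 at the transition state and a C5-C9 bond order of 0.21. Among the bonds already present, the structure has a C6-C9 bond order of 2.63 and an N1-C5 bond order of 1.47. Between the partners, partner A has given up 0.08 e of charge at the transition state, and partner B has taken up 0.08 e of charge at the transition state. As to timing, the path has a single stage, and along the path C5-C9 and C3-C6 change together. At the transition state, C5-C9 and C3-C6 are about equally far along. In numbers, C3-C6 has covered 20% of the way to its product bond order at the transition state, and C5-C9 has covered 21% of the way to its product bond order. On average the two forming bonds stand at 20% of their change in bond order. On the position of the saddle point, the blind forecast that the transition state would be early holds: the saddle point is early.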